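`Nc1c[o:2][c:8]([CH3:6])[cH:9]1`

The bonds change within a ring of three atoms at the saddle point: the methyl carbon C6 and the two ring carbons C8 and C9. In the reactant `Nc1c[o:2][c:8]([CH3:6])[cH:9]1` the methyl group stands on C8, the carbon next to the ring oxygen O2, and C9 is the neighbouring ring carbon that bears a hydrogen. In the product `NC1=C[O+:2]=[C-:8][C@@H:9]1[CH3:6]` the methyl group stands on C9. The step is thus a shift of a methyl group from one ring carbon to the adjacent one: C6-C8 breaks and C6-C9 forms. As drawn, C9 becomes a carbon with four single bonds and a defined configuration, C8 is left with only two neighbours and a formal negative charge, and O2 takes a formal positive charge. The amino group and the remaining ring atoms keep their connections.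

The saddle point and the minima on both sides of it were optimised at B3LYP-D3(BJ)/def2-SVP in the gas phase; every further functional enters as a single point on these geometries. How high is the climb to the saddle point, what does the product cost against the reactant, and how does each number move when the level changes? On the convention, what follows is electronic energy at B3LYP-D3(BJ)/def2-SVP in the gas phase wherever nothing else is named, with each barrier counted from the minimum at the reactant end of the path. For the climb the calculation gives a barrier of 88.1 kcal/mol in electronic energy above the minimum at the reactant end of the path at B3LYP-D3(BJ)/def2-SVP in the gas phase. For the product it gives a reaction energy of 61.1 kcal/mol in electronic energy between the minima at the two ends of the path at B3LYP-D3(BJ)/def2-SVP in the gas phase.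

What do the single points give, one functional after another? With the dispersion term left off, the calculation gives a barrier of 88.8 kcal/mol in electronic energy above the minimum at the reactant end of the path at B3LYP/def2-SVP//B3LYP-D3(BJ)/def2-SVP in the gas phase, and going from B3LYP-D3(BJ)/def2-SVP to B3LYP/def2-SVP//B3LYP-D3(BJ)/def2-SVP, in electronic energy in the gas phase, moves the barrier, counted from the minimum at the reactant end of the path, by 0.8 kcal/mol, which counts as about the same. The product then comes out with a reaction energy of 62.0 kcal/mol in electronic energy between the minima at the two ends of the path at B3LYP/def2-SVP//B3LYP-D3(BJ)/def2-SVP in the gas phase.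

The next functional brings a different basis set with it. Here the calculation gives a barrier of 84.0 kcal/mol in electronic energy above the minimum at the reactant end of the path at M06-2X/def2-TZVP//B3LYP-D3(BJ)/def2-SVP in the gas phase. For the shift, going from B3LYP-D3(BJ)/def2-SVP to M06-2X/def2-TZVP//B3LYP-D3(BJ)/def2-SVP, in electronic energy in the gas phase, lowers the barrier, counted from the minimum at the reactant end of the path, by 4.1 kcal/mol. The accompanying value for the product is a reaction energy of 59.9 kcal/mol in electronic energy between the minima at the two ends of the path at M06-2X/def2-TZVP//B3LYP-D3(BJ)/def2-SVP in the gas phase.

For the third functional the calculation gives a barrier of 83.2 kcal/mol in electronic energy above the minimum at the reactant end of the path at ωB97M-V/def2-TZVP//B3LYP-D3(BJ)/def2-SVP in the gas phase and a reaction energy of 57.6 kcal/mol in electronic energy between the minima at the two ends of the path at ωB97M-V/def2-TZVP//B3LYP-D3(BJ)/def2-SVP in the gas phase. For this saddle point, going from B3LYP-D3(BJ)/def2-SVP to ωB97M-V/def2-TZVP//B3LYP-D3(BJ)/def2-SVP, in electronic energy in the gas phase, lowers the barrier, counted from the minimum at the reactant end of the path, by 4.8 kcal/mol.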